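`CC[C:6](C)=[N+:5]=[N-:9].C[C:4]#[CH:1]>>CC[C@@:6]1(C)[N:5]=[N:9][CH:1]=[C:4]1C`

`CC[C:6](C)=[N+:5]=[N-:9].CCO[C:4]#[CH:1]>>CCO[C:4]1=[CH:1][N:9]=[N:5][C@:6]1(C)CC`

Each of the two reactions drawn here, read from left to right, is a 1,3-dipolar cycloaddition of a diazo compound to an alkyne.

The single change between the two structures is the group on C4: the methyl member carries a methyl group there, the ethoxy member an ethoxy group bound through its oxygen atom. C4 is an alkyne carbon that gains a bond in the reaction, which places the changed group directly on a reacting atom. The alkyne of the methyl member is propyne and that of the ethoxy member is ethoxyethyne; in each, C4 is triply bonded to the terminal carbon C1, which bears one hydrogen. The other partner is the same diazo compound in both members: C6 carries an ethyl and a methyl group and is linked through the central nitrogen N5 to the terminal nitrogen N9. Two bonds form, C6-C4 and N9-C1, and no bond breaks. C6-N5 drops to a single bond, and C4-C1 becomes a double bond. The atoms C6, N5, N9, C1 and C4 make up the five-membered ring of each product. This ring holds a nitrogen-nitrogen double bond and has C6 as its saturated carbon, which keeps the ethyl and methyl groups; the methyl or ethoxy group remains on C4.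

Each structure is the one optimised at B3LYP-D3(BJ)/def2-SVP, whatever the level of its energy; electronic energy and the gas phase hold for every barrier here; for either member a barrier is the height above the separated molecules; no lower barrier is named where the two lie within 1.0 kcal/mol. At B3LYP-D3(BJ)/def2-SVP one finds a barrier of 12.0 kcal/mol for the methyl member and of 7.2 kcal/mol for the ethoxy member: the ethoxy member has the lower one, by 4.8 kcal/mol. The methyl member comes to a barrier of 15.0 kcal/mol at ωB97M-V/def2-TZVP, the ethoxy member to one of 10.2 kcal/mol, a gap of 4.8 kcal/mol with the ethoxy member as the lower. From B3LYP-D3(BJ)/def2-SVP to ωB97M-V/def2-TZVP the methyl member's barrier moves by +3.0 kcal/mol and the ethoxy member's by +3.0 kcal/mol: taken as the ethoxy member's barrier less the methyl member's, the gap is -4.8 kcal/mol before the change and after, no move to the tenth. For the 327 pairs counted in this class, which 313 reactions make up, by size, the median move is 3.5 kcal/mol for a barrier and 0.4 kcal/mol for a gap, and eight gaps of ten move by 1.1 kcal/mol or less; 226 of the pairs have a gap that is called at B3LYP-D3(BJ)/def2-SVP: at ωB97M-V/def2-TZVP the order is kept in 209 of these, turned round in 4 and too close to call in 13; this pair is one of those counted. With a further pair of the class in view, the gap at B3LYP-D3(BJ)/def2-SVP stands for the gap at ωB97M-V/def2-TZVP, give or take 1.1 kcal/mol in eight cases of ten; the barriers themselves move at least twice as far: 3.5 kcal/mol in the median against 0.4 kcal/mol; how true either level is lies outside these numbers. This pair's own move of the gap, 0.0 kcal/mol, lies within the 1.1 kcal/mol of eight in ten; the order of the two holds, with the ethoxy member the lower at B3LYP-D3(BJ)/def2-SVP as at ωB97M-V/def2-TZVP.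

How often such an estimate holds was counted on some computed cases of the class; for further cases it may hold less often.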